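Here is today's step, and as you read it, look at which groups sit on its two reacting carbons: `O=CN[CH:4](O)[CH2:9][NH2:3]>>[NH2+:3]=[CH-:9].O=CN[CH2:4]O`. A carbon-hydrogen bond forms, a carbon-carbon bond breaks, a carbon-hydrogen bond breaks and a carbon-nitrogen single bond becomes a double bond: this step and the other members of its class, steps that start from one molecule, taken from two public data sets and computed anew, share this pattern of bonds. Of a structure only the changing bonds, and which of them have an atom in common, decide on membership; 10 non-hydrogen atoms is the largest member's size. What do you find on C4? A hydroxyl group, one hydrogen and the nitrogen of a formamide unit, and that nitrogen carries a hydrogen of its own. And on its neighbour C9? The amino group through N3, and two hydrogens, one of them named H9. N3 bears two hydrogens and no formal charge. You are looking at a single open chain: formamide unit, then C4, then C9, then the amino group at the end. Now, which bonds change, and between which atoms? The C4-C9 bond breaks, and the chain parts in two. The C9-H9 bond breaks as well. Where does H9 go? It ends up on C4, where the new bond C4-H9 forms. The C9-N3 bond rises to a double bond. What do you have at the end of the step? Two molecules. One is a formamide with a hydroxymethyl group on its nitrogen, and C4 now bears two hydrogens. The other holds just C9 and N3: C9 bears one hydrogen and a formal negative charge, and N3 bears two hydrogens and a formal positive charge. Both barriers are electronic energies in the gas phase, counted from the minimum at the reactant end of the path, on geometries from B3LYP-D3(BJ)/def2-SVP. -0.4 kcal/mol: by so much this step's barrier moves from B3LYP/def2-SVP, 76.9 kcal/mol, to B3LYP-D3(BJ)/def2-SVP, 76.5 kcal/mol. The class's own record, 94 steps computed alike: a median move of 0.0 kcal/mol, eight of ten from -0.5 kcal/mol to +0.4 kcal/mol: this step lies inside that span. The class's median move is small, 0.0 kcal/mol, so it is the allowance that counts; take the barrier at B3LYP/def2-SVP of a next step computed alike and add the median of its class; the barrier at B3LYP-D3(BJ)/def2-SVP should lie within 0.5 kcal/mol of that: eight of ten or more of the counted steps lay inside. Taken as it is, this step's barrier at B3LYP/def2-SVP misses the one at B3LYP-D3(BJ)/def2-SVP by 0.4 kcal/mol; with the median added the sum reads 76.9 kcal/mol and misses by 0.4 kcal/mol: within the allowance. This step is itself among the 94 steps counted. B3LYP-D3(BJ)/def2-SVP puts this step's barrier too low: on the same geometries ωB97M-V/def2-TZVP gives 84.7 kcal/mol.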